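How high is the barrier of the step `COC(OC)S(=O)(=O)[N:8]=[S@:7](C)[CH2:4][CH:6]=[CH2:5]>>COC(OC)S(=O)(=O)[N:8]([CH2:5][CH:6]=[CH2:4])[S:7]C` at each level of theory applied to its optimised structures, and by how much does each barrier differ from the one at the level of the optimisation?

C5-N8 has to form and C4-S7 has to break. In the same step S7-N8 and C5-C6 drop to single bonds and C6-C4 rises to a double bond, so the allyl chain leaves S7 by one end and is bound to N8 by its other end. S7 keeps its methyl group, and N8 keeps its sulfonyl group with the dimethoxymethyl group on it. The step drawn here, read from left to right, is a [2,3] rearrangement of an allyl sulfilimine to an N-allyl sulfenamide.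

The saddle point and the minima on both sides were optimised at B3LYP-D3(BJ)/def2-SVP, and every other level is a single point on those structures. What barrier does each level give? What reaction energy? What shift separates each barrier from that of the optimisation level?

The setting, unless another is named: electronic energy, B3LYP-D3(BJ)/def2-SVP, the gas phase, with a barrier measured from the reactant at its lowest located minimum. The step faces a 9.9 kcal/mol barrier in electronic energy above the reactant at its lowest located minimum at B3LYP-D3(BJ)/def2-SVP in the gas phase. With the dispersion term removed, the calculation yields an 11.3 kcal/mol barrier in electronic energy above the reactant at its lowest located minimum at B3LYP/def2-SVP//B3LYP-D3(BJ)/def2-SVP in the gas phase. The next single point comes to a 16.2 kcal/mol barrier in electronic energy above the reactant at its lowest located minimum at M06-2X/6-311+G(d,p)//B3LYP-D3(BJ)/def2-SVP in the gas phase. Another one returns a 17.7 kcal/mol barrier in electronic energy above the reactant at its lowest located minimum at PBE0-D3(BJ)/def2-TZVP//B3LYP-D3(BJ)/def2-SVP in the gas phase. The remaining one has a 17.6 kcal/mol barrier in electronic energy above the reactant at its lowest located minimum at ωB97X-D/6-311+G(d,p)//B3LYP-D3(BJ)/def2-SVP in the gas phase.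

Now the reaction energies, in the same order of levels. The optimised minima are separated by a -26.8 kcal/mol reaction energy in electronic energy between the reactant and the product, each at its lowest located minimum at B3LYP-D3(BJ)/def2-SVP in the gas phase. Without the dispersion term, the calculation has a -28.9 kcal/mol reaction energy in electronic energy between the reactant and the product, each at its lowest located minimum at B3LYP/def2-SVP//B3LYP-D3(BJ)/def2-SVP in the gas phase. The single points then supply a -25.8 kcal/mol reaction energy in electronic energy between the reactant and the product, each at its lowest located minimum at M06-2X/6-311+G(d,p)//B3LYP-D3(BJ)/def2-SVP in the gas phase. Next stands a -16.9 kcal/mol reaction energy in electronic energy between the reactant and the product, each at its lowest located minimum at PBE0-D3(BJ)/def2-TZVP//B3LYP-D3(BJ)/def2-SVP in the gas phase. The list closes with a -25.9 kcal/mol reaction energy in electronic energy between the reactant and the product, each at its lowest located minimum at ωB97X-D/6-311+G(d,p)//B3LYP-D3(BJ)/def2-SVP in the gas phase.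

The shifts remain, and the dispersion term comes first. At B3LYP-D3(BJ)/def2-SVP, in electronic energy, the D3(BJ) dispersion term lowers the barrier, counted from the reactant at its lowest located minimum, by 1.4 kcal/mol. For the single points, from B3LYP-D3(BJ)/def2-SVP to M06-2X/6-311+G(d,p)//B3LYP-D3(BJ)/def2-SVP the barrier, counted from the reactant at its lowest located minimum, rises by 6.3 kcal/mol; both barriers are in electronic energy in the gas phase. Next, from B3LYP-D3(BJ)/def2-SVP to PBE0-D3(BJ)/def2-TZVP//B3LYP-D3(BJ)/def2-SVP the barrier, counted from the reactant at its lowest located minimum, rises by 7.8 kcal/mol; both barriers are in electronic energy in the gas phase. Finally, from B3LYP-D3(BJ)/def2-SVP to ωB97X-D/6-311+G(d,p)//B3LYP-D3(BJ)/def2-SVP the barrier, counted from the reactant at its lowest located minimum, rises by 7.7 kcal/mol; both barriers are in electronic energy in the gas phase. Outside that comparison, ωB97M-V/def2-TZVP, which benchmarks usually find more accurate, gives this step a barrier of 21.2 kcal/mol and a reaction energy of -19.2 kcal/mol on the same geometries.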